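`O=C(O)COc1cccc([C:5](=[O:1])[N:3]2[CH2:6][CH2:4][C@@H:9]([CH3:8])[C@H:7]([n:2]3ccnc3)[CH2:10]2)c1`

The moving part here is the ring C4-C6-N3-C10-C7-C9, with the amide nitrogen N3 as its only heteroatom: `O=C(O)COc1cccc([C:5](=[O:1])[N:3]2[CH2:6][CH2:4][C@@H:9]([CH3:8])[C@H:7]([n:2]3ccnc3)[CH2:10]2)c1`. The motion is a piperidine ring moving out of its chair. The carbonyl carbon C5 sits on N3 and links the ring to a benzene ring bearing an oxyacetic acid chain, while C7 holds an imidazole through N2 and C9 holds the methyl carbon C8. Behind both geometries and energies stands OrbMol v2, a neural network potential. The amide link N3-C5 and the acid chain lie outside the moving ring. N2 on C7 is axial and C8 on C9 is axial in the starting chair. A chair with an axial group need not be the lower of the ring's two chairs.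

The forecaster, given only the drawing and the motion, began at N3, reasoning that the aroyl group held this nitrogen almost planar and that this end of the ring therefore carried less torsional strain to pass through than cyclohexane does. It judged the starting chair the poorer of the ring's forms: the methyl met hydrogens on C6 and C10, while the imidazole met a hydrogen on C4 and nothing on the N3 side. Because the substituents pointed in opposite directions, it saw no contact between them. It then reasoned that a twist-boat would relieve much of this strain as both groups drifted towards pseudo-equatorial places, at the price of a gauche relation and some eclipsing along C7-C9, and that the strained start would shrink the usual penalty. The summit, it thought, was a half-chair-like passage with the torsions around C7 and C9 flattened, the substituents still bulky and the bonds eclipsed. The planar nitrogen and the strained start were expected to trim the usual cyclohexane-like barrier a little. The amide and the aryl acid chain it treated as spectators.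

Energies are gas-phase electronic energy, measured from the starting form. The path opens with a climb of 7.1 kcal/mol to the saddle point. The path started from one initial conformer. The guess of 8.0 kcal/mol for the barrier proved 0.9 kcal/mol too high. The two minima are a chair and a boat-like form. Counted from the start, the final form is 6.0 kcal/mol higher. That end of the profile keeps 1.1 kcal/mol for the reverse step. The ring's puckering amplitude reads 0.58 Å at the saddle, against 0.56 Å in the chair and 0.71 Å in the boat-like form. At the saddle point the sum of the three bond angles at N3 comes to 359°; it is about 360° in the chair and about 360° in the boat-like form. The twist about N3-C5 (zero when flat) measures about 10° in the transition state. The potential aims to copy ωB97M-V/def2-TZVPD. On the end minus the start the forecaster said 3.0 kcal/mol, which is 3.0 kcal/mol too low. This is the first leg of a ring inversion; the way on to the other chair was not computed.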